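`CC[C:6]1=[CH:7][S:5][C:3](C)(C)[CH:8]=[CH:2]1>>CC/[C:6]([CH:7]=[S:5])=[CH:2]/[CH:8]=[C:3](C)C`

`CC(=O)O[C:6]1=[CH:7][S:5][C:3](C)(C)[CH:8]=[CH:2]1>>CC(=O)O/[C:6]([CH:7]=[S:5])=[CH:2]/[CH:8]=[C:3](C)C`

Read from left to right, both reactions drawn here are of one class: each is a six-electron ring opening of a 2H-thiopyran, in which the bond from sulfur to the saturated ring carbon breaks, to an open-chain thiocarbonyl compound with a cis middle double bond.

The ring skeleton and the bond that breaks stay the same in the ethyl member and the acetoxy member. Each reactant is a six-membered ring of five carbon atoms and one sulfur atom, with two methyl groups on its saturated carbon. By the labels of the drawing, the ring runs from S5 through C3, C8, C2, C6 and C7 back to S5, with double bonds at C8-C2 and C6-C7. In both reactions S5-C3 breaks, and no bond forms between atoms that were apart. S5-C7, C3-C8 and C2-C6 each rise to a double bond, while C8-C2 and C6-C7 each drop to a single bond. The one group that is changed stands on C6: an ethyl group, bonded through carbon, in the ethyl member, and an acetoxy group, bonded through oxygen, in the acetoxy member. C6 is neither end of the breaking bond; it lies two bonds from S5 by way of C7 and three bonds from C3 by way of C2 and C8. Each product is an open chain with a thiocarbonyl group at one end, formed by S5 and C7. C7 is bonded to C6, which keeps the changed group and is double-bonded to C2. The chain continues through C8 to C3, which carries the two methyl groups.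

For either member a barrier is the height above the reactant at its lowest located minimum; each structure is the one optimised at B3LYP-D3(BJ)/def2-SVP, whatever the level of its energy; a gap is called only where it is larger than 1.0 kcal/mol; every barrier below is an electronic energy in the gas phase. At M06-2X/def2-TZVP the calculation gives 31.4 kcal/mol for the ethyl member and 29.5 kcal/mol for the acetoxy member; the gap is 1.9 kcal/mol, and the lower barrier is the acetoxy member's. At ωB97M-V/def2-TZVP, the ethyl member has a barrier of 32.9 kcal/mol and the acetoxy member one of 30.7 kcal/mol: the acetoxy member has the lower barrier, by 2.2 kcal/mol. The change from M06-2X/def2-TZVP to ωB97M-V/def2-TZVP moves the ethyl member's barrier by +1.5 kcal/mol and the acetoxy member's by +1.2 kcal/mol; the gap, the acetoxy member's barrier less the ethyl member's, goes from -1.9 kcal/mol to -2.2 kcal/mol: a move of 0.3 kcal/mol. Taking the counted pairs of the class together, 263 pairs of 242 reactions, a single barrier moves by a median of 1.2 kcal/mol, the gap of a pair by a median of 0.2 kcal/mol, signs left aside; eight of ten gaps stay within 0.4 kcal/mol; counted over the 154 pairs whose gap is called at M06-2X/def2-TZVP: the same order at ωB97M-V/def2-TZVP in 148, the other order in none, too close to call in 6; this pair is one of those counted. Turning to a further pair of the class, the estimate of the gap at ωB97M-V/def2-TZVP is the gap at M06-2X/def2-TZVP, to within 0.4 kcal/mol in eight cases of ten; the barriers themselves move at least twice as far: 1.2 kcal/mol in the median against 0.2 kcal/mol; what is counted is what the change of level does to a pair's gap, not the error of either level. This pair's gap moves by 0.3 kcal/mol, within the allowance of 0.4 kcal/mol; the order of the two holds, with the acetoxy member the lower at M06-2X/def2-TZVP as at ωB97M-V/def2-TZVP.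

How often such an estimate holds was counted on some computed cases of the class; for further cases it may hold less often.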